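How far apart do the two reaction energies of this boron step lie, and what can I use to estimate that gap on a further step?

Start with the groups at the reacting atoms, as the drawing has them in `C[B:4](C)[O:1][C:9](CC#N)=[CH2:7].[CH2:6]=[O:8]>>C[B:4](C)[O:8][CH2:6][CH2:7][C:9](CC#N)=[O:1]`: boron B4 carries two methyl groups, C9 carries a cyanomethyl group, and C7 and C6 are each a carbon with two hydrogens.

The step drawn here, read from left to right, is an aldol addition of a boron enolate to an aldehyde over a ring of six in which boron passes from the enolate's oxygen to the aldehyde's.

On the left stand two molecules. The boron enolate `C[B:4](C)[O:1][C:9](CC#N)=[CH2:7]` has B4 bonded to O1, and a double bond joins C9 to its methylene end, C7. The aldehyde `[CH2:6]=[O:8]` is formaldehyde, with its double bond between C6 and O8. On the right stands a single open-chain molecule, `C[B:4](C)[O:8][CH2:6][CH2:7][C:9](CC#N)=[O:1]`, a ketone at C9 with boron on O8. Two bonds are new on the product side: C7-C6 joins the methylene end of the enolate to the aldehyde's carbon, and B4-O8 gives boron its new oxygen. One bond is gone, O1-B4, which leaves O1 as the ketone's oxygen. C9-O1 rises to a double bond, while C7-C9 drops to a single bond and O8-C6 drops to a single bond. Every atom on both sides is drawn without a formal charge.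

Throughout this class two molecules become one; a single level serves throughout, B3LYP-D3(BJ)/def2-SVP in the gas phase, for geometries and harmonic frequencies too; both reaction energies are taken between the separate, relaxed molecules of the two sides, the reactant side's energy being taken off the product side's; free energies are for ideal gases at 298.15 K, each species at 1 atm; the entropy term of a correction is minus that temperature times the change of entropy, so a loss of entropy gives it a plus sign. This step's reaction energy: -36.2 kcal/mol in electronic energy, -19.9 kcal/mol in free energy; the correction is +16.3 kcal/mol. By itself the entropy term is +12.6 kcal/mol: of two molecules' translation and rotation only one molecule's is left in the product; beside the entropy term stands +3.7 kcal/mol of zero-point energy and thermal enthalpy. For the 30,148 computed steps of whatever class in which two molecules become one, the largest with 28 non-hydrogen atoms, the median of the corrections is +18.1 kcal/mol and four in five fall between +16.0 kcal/mol and +19.8 kcal/mol; so the rule by the count of molecules reads, for a step of no known class: its electronic reaction energy plus 18.1 kcal/mol, with 2.1 kcal/mol as the margin. That margin comes from the classes counted, most of them cycloadditions, and does not hold for every class: many steps that join two molecules add only about 15 kcal/mol. Counting this class alone, 70 steps give a median correction of +16.3 kcal/mol, four in five between +15.0 kcal/mol and +16.9 kcal/mol; the step told here stands inside that range. To estimate the reaction energy in free energy of a further step of this class, add 16.3 kcal/mol to its electronic reaction energy and allow a margin of 1.3 kcal/mol (how far that range reaches from its median: at least four in five of the counted steps stay within that margin); neither margin says how accurate a reaction energy is at this level: each measures the spread of the correction. This step by the count of molecules: -18.1 kcal/mol, against -19.9 kcal/mol from the calculation, a gap of 1.8 kcal/mol, inside the count's margin of 2.1 kcal/mol. The class's rule on this step: -36.2 kcal/mol plus 16.3 kcal/mol gives -19.9 kcal/mol, which is the computed value to the tenth; here the class's rule comes nearer.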